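`C1CC1/[CH:2]=[S+:9]/[O-:3].COC(=O)C[C:1]#[CH:5]`

We begin with the ring of five reacting atoms at the saddle point, C2, S9, O3, C1 and C5, and we write the reaction out in full: `C1CC1/[CH:2]=[S+:9]/[O-:3].COC(=O)C[C:1]#[CH:5]>>COC(=O)C[C:1]1=[CH:5][C@H:2](C2CC2)[S:9][O:3]1`. The step drawn here, read from left to right, is a 1,3-dipolar cycloaddition of a sulfine (a thiocarbonyl oxide) to an alkyne. This sulfine has two forms, and this step starts from the one with the larger group on carbon across from the oxygen; its barrier and reaction energy count from that form alone.

Let us read the drawing. In the sulfine, C2 carries the three-membered carbon ring and a double bond to S9, and S9 carries O3, with a positive formal charge on sulfur and a negative one on oxygen. In the alkyne, C1 carries the methylene group of the ester side chain, and C5 carries a hydrogen. Two bonds form: C2-C5 joins two carbons, and O3-C1 closes the ring. C2-S9 drops to a single bond. The carbon-carbon triple bond of the alkyne ends as a double bond in the product.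

So we have three questions on the board. How high is the barrier? What is the reaction energy? How far do these numbers differ from level to level?

The saddle point and the minima on both sides are optimised at B3LYP-D3(BJ)/def2-SVP, and every other level is a single point on those geometries. We need a convention for the energies. The level is B3LYP-D3(BJ)/def2-SVP in the gas phase, the energies are given in electronic energy and a barrier is counted from the separated molecules, unless something else is named.

We start with the level of the geometries, where the calculation gives a barrier of 8.8 kcal/mol in electronic energy above the separated molecules at B3LYP-D3(BJ)/def2-SVP in the gas phase. For the whole step we have a reaction energy that comes to -67.2 kcal/mol in electronic energy between the separate, relaxed molecules of the two sides at B3LYP-D3(BJ)/def2-SVP in the gas phase.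

Next on the board is ωB97X-D/def2-SVP, which keeps the basis set and changes the method. Here the step has a barrier of 14.1 kcal/mol in electronic energy above the separated molecules at ωB97X-D/def2-SVP//B3LYP-D3(BJ)/def2-SVP in the gas phase. Its energy balance is a reaction energy that comes to -71.7 kcal/mol in electronic energy between the separate, relaxed molecules of the two sides at ωB97X-D/def2-SVP//B3LYP-D3(BJ)/def2-SVP in the gas phase. Set against B3LYP-D3(BJ)/def2-SVP, ωB97X-D/def2-SVP//B3LYP-D3(BJ)/def2-SVP raises the barrier, counted from the separated molecules, by 5.3 kcal/mol; both barriers are in electronic energy in the gas phase.

Now we change method and basis set together and turn to M06-2X/6-31G(d). This calculation yields a barrier of 11.9 kcal/mol in electronic energy above the separated molecules at M06-2X/6-31G(d)//B3LYP-D3(BJ)/def2-SVP in the gas phase. Across the whole step we find a reaction energy that comes to -70.5 kcal/mol in electronic energy between the separate, relaxed molecules of the two sides at M06-2X/6-31G(d)//B3LYP-D3(BJ)/def2-SVP in the gas phase. Set against B3LYP-D3(BJ)/def2-SVP, M06-2X/6-31G(d)//B3LYP-D3(BJ)/def2-SVP raises the barrier, counted from the separated molecules, by 3.1 kcal/mol; both barriers are in electronic energy in the gas phase.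

One entry remains on the board. We write down a barrier of 16.1 kcal/mol in electronic energy above the separated molecules at PBE0-D3(BJ)/def2-TZVP//B3LYP-D3(BJ)/def2-SVP in the gas phase. Beside it goes a reaction energy that comes to -56.2 kcal/mol in electronic energy between the separate, relaxed molecules of the two sides at PBE0-D3(BJ)/def2-TZVP//B3LYP-D3(BJ)/def2-SVP in the gas phase. Set against B3LYP-D3(BJ)/def2-SVP, PBE0-D3(BJ)/def2-TZVP//B3LYP-D3(BJ)/def2-SVP raises the barrier, counted from the separated molecules, by 7.3 kcal/mol; both barriers are in electronic energy in the gas phase.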